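Which groups sit on the reacting atoms of `C[C:8](C)=[S+:1][O-:3].C[C:7]#[C:6]c1ccccc1F>>C[C:8]1(C)[S:1][O:3][C:6](c2ccccc2F)=[C:7]1C`?

On the left, C8 of the first molecule carries two methyl groups. On the alkyne, C7 carries a methyl group and C6 a phenyl ring, and that ring bears a fluorine on the carbon next to the one joined to C6.

As drawn, from left to right, this step is a 1,3-dipolar cycloaddition of a sulfine (a thiocarbonyl oxide) to an alkyne.

What is each molecule? The left side holds two: `C[C:8](C)=[S+:1][O-:3]`, with a double bond C8-S1, a positive formal charge on S1 and a negative one on O3, and `C[C:7]#[C:6]c1ccccc1F`, with a triple bond between C7 and C6. The right side holds one, `C[C:7]1=[C:6](c2ccccc2F)[O:3][S:1][C:8]1(C)C`, a neutral molecule with a ring of five atoms, which run C8, S1, O3, C6, C7 in order.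

Which bonds are new on the product side? C8-C7 forms, and O3-C6 forms. Each new bond joins an end of the chain C8, S1, O3 to a carbon of the alkyne.

Which bonds are gone? As drawn, no link between two atoms is lost outright. C8-S1 drops to a single bond, and C7-C6 drops to a double bond, which now lies inside the ring.

Which end of the alkyne goes to which end of the chain? O3 is bonded to the carbon bearing the fluorinated ring, and C8 to the carbon bearing the methyl group.

Everything here is at B3LYP-D3(BJ)/def2-SVP in the gas phase, the geometries and harmonic frequencies too; throughout this class two molecules become one; both reaction energies are differences between the separate, relaxed molecules of the two sides, product side less reactant side.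

In electronic energy the reaction energy is -54.7 kcal/mol, with zero-point energy -50.6 kcal/mol: this step's correction comes to +4.1 kcal/mol.

Joining two molecules into one turns part of their free motion into vibrations; each vibration holds zero-point energy even at absolute zero, and the product side carries more of that energy.

Leaving the class aside and counting all 22,029 computed steps in which two molecules become one, none larger than 28 non-hydrogen atoms, the corrections centre on a median of +4.5 kcal/mol, with four in five between +3.4 kcal/mol and +5.6 kcal/mol; a step of an unknown class can go by this: add 4.5 kcal/mol to its electronic reaction energy, give or take 1.1 kcal/mol. That margin comes from the classes counted, most of them cycloadditions, and holds less often outside them.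

Among 679 counted steps of this class the median correction is +4.3 kcal/mol; +3.8 kcal/mol to +4.8 kcal/mol holds four in five; this step's own correction lies inside that range.

To estimate the reaction energy with zero-point energy of a further step of this class, add 4.3 kcal/mol to its electronic reaction energy and allow 0.5 kcal/mol (how far that range reaches from its median); the margins told here describe the correction's spread, not the reaction energy's accuracy.

On this step, by the count of molecules alone, -54.7 kcal/mol plus 4.5 kcal/mol gives -50.2 kcal/mol, 0.4 kcal/mol from the computed -50.6 kcal/mol: inside the count's margin of 1.1 kcal/mol.

With the class known, -54.7 kcal/mol plus 4.3 kcal/mol comes to -50.4 kcal/mol, which leaves 0.2 kcal/mol to the computed -50.6 kcal/mol, inside the class's margin of 0.5 kcal/mol; the nearer estimate is the class's. A basis as small as def2-SVP describes oxidised sulfur poorly. This step's electronic reaction energy is better taken from ωB97M-V/def2-TZVP, which on the same geometries gives -45.2 kcal/mol.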